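The bonds to be made and broken can be read straight off the drawing of the step: `O=[S@:2]1[CH2:7][C:1](c2cccc(C(F)(F)F)c2)=[CH:6][CH2:4][O:3]1>>O=[S:2]=[O:3].FC(F)(F)c1cccc([C:1](=[CH2:7])[CH:6]=[CH2:4])c1`. Two bonds break, C7-S2 and C4-O3. No two atoms that stand apart in `O=[S@:2]1[CH2:7][C:1](c2cccc(C(F)(F)F)c2)=[CH:6][CH2:4][O:3]1` become bonded, so the remaining changes are changes of order. C7-C1 rises to a double bond, C6-C4 rises to a double bond, O3-S2 rises to a double bond, and C1-C6 drops to a single bond.

Now walk round the ring as drawn. S2 carries an oxygen outside the ring and is bonded to the methylene C7 and to the ring oxygen O3. C7 is joined to C1, which holds the one ring double bond, C1-C6, and also the aryl group, a phenyl ring with a trifluoromethyl group meta to C1. C6 is joined to the methylene C4, and C4 closes the six-membered ring back to O3.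

Cutting C7-S2 and C4-O3 splits this ring in two. S2 leaves with both of its oxygens as `O=[S:2]=[O:3]`, and the carbons C7, C1, C6 and C4 stay in one chain as the diene `[CH2:4]=[CH:6][C:1](=[CH2:7])c1cccc(C(F)(F)F)c1`. In that diene the double bonds stand at the two ends of the chain, and the aryl group is still on C1, with all its own bonds kept. In curly arrows the change takes three arrows round the ring: the pair of C7-S2 goes to C7-C1, the second pair of C1-C6 goes to C6-C4, and the pair of C4-O3 goes to O3-S2. At the saddle point of this step the reacting atoms form a ring of six atoms, and the shape is endo.

Each number in a solvent rests on single points at the gas-phase geometries, in electronic energy at B3LYP-D3(BJ)/def2-SVP, and is set against the gas phase; the barrier is counted from the minimum at the reactant end of the path; up to 0.5 kcal/mol counts as about the same. For this fragmentation the calculation finds a barrier of 18.9 kcal/mol in the gas phase. The conductor-like model lowers the barrier by 0.1 kcal/mol in acetonitrile and leaves it unchanged to the tenth of a kcal/mol in toluene: both count as about the same as in the gas phase. SMD raises the barrier by 0.3 kcal/mol in acetonitrile and raises it by 0.5 kcal/mol in toluene: both count as about the same as in the gas phase. C7 and C4 are the two ring carbons that lose their bond to a ring heteroatom. Which of the two continuum models is used, the conductor-like one or SMD, moves the barrier by no more than 0.5 kcal/mol for either solvent. Charges are IAO charges. The labelled atoms are the six ring atoms S2, C7, C1, C6, C4 and O3 as drawn: C7-S2 and C4-O3 break, C7-C1, C6-C4 and O3-S2 rise to double bonds, and C1-C6 drops to a single bond. Signs aside, the labelled atoms bear 0.25 e more charge at the transition state than at the reactant end of the path. Of every 100 steps computed alike whose labelled atoms bear over 0.10 e more charge, signs aside, at the transition state, acetonitrile in the conductor-like model lowers the barrier in 62, leaves it about the same in 21 and raises it in 17: this step is one of the 21 with about the same barrier; in SMD acetonitrile leaves this step's barrier about the same.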